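Look at `C/[N:9]=[C:7](\O)C[O:8][CH:2]=O` and read off what sits around the reacting atoms. N9 carries a methyl group and is drawn with a double bond to C7. C7 also carries a hydroxyl group and a methylene group, and that methylene group leads on to O8. O8 in turn holds the formyl carbon C2, which keeps its own carbonyl oxygen and one hydrogen. Now look at the product, `C[N:9]([CH:2]=O)[C@@:7]1(O)C[O:8]1`. What has happened to the formyl group? It has moved from oxygen to nitrogen: C2-O8 breaks and C2-N9 forms. What does O8 do once it is free of C2? It turns to C7, so C7-O8 forms, and C7, the methylene carbon and O8 make up a three-membered ring as drawn. C7-N9 drops to a single bond. N9 ends up bearing the methyl group, the formyl group and the ring carbon.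

Which atoms take part at the saddle point? They are C2, O8, C7 and N9, and there the reacting atoms form a ring of four atoms.

That leaves the questions that the drawings cannot settle. How high is the barrier of this formyl shift? How does that number move when the same structures are evaluated at other levels? You need the conventions before any energy: the level is B3LYP-D3(BJ)/def2-SVP in the gas phase and the energies are given in electronic energy, unless something else is named; a barrier is counted from the minimum at the reactant end of the path.

Take the barriers one level after another. For this step, with the saddle point and the minima on both sides kept as optimised at B3LYP-D3(BJ)/def2-SVP, the barrier in electronic energy above the minimum at the reactant end of the path in the gas phase comes to 52.4 kcal/mol at B3LYP-D3(BJ)/def2-SVP, 54.0 kcal/mol at B3LYP/def2-SVP, 56.6 kcal/mol at M06-2X/def2-TZVP and 53.2 kcal/mol at ωB97M-V/def2-TZVP.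

Now the reaction energies, in the same order. At the geometry's own level you find a reaction energy in electronic energy between the minima at the two ends of the path at B3LYP-D3(BJ)/def2-SVP in the gas phase that comes to 16.6 kcal/mol. Next comes a reaction energy in electronic energy between the minima at the two ends of the path at B3LYP/def2-SVP//B3LYP-D3(BJ)/def2-SVP in the gas phase that comes to 17.2 kcal/mol. The third entry is a reaction energy in electronic energy between the minima at the two ends of the path at M06-2X/def2-TZVP//B3LYP-D3(BJ)/def2-SVP in the gas phase that comes to 14.3 kcal/mol. The fourth is a reaction energy in electronic energy between the minima at the two ends of the path at ωB97M-V/def2-TZVP//B3LYP-D3(BJ)/def2-SVP in the gas phase that comes to 14.9 kcal/mol.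

What remains is how each level stands against the level of the geometry, for the barrier alone. Set against B3LYP-D3(BJ)/def2-SVP, B3LYP/def2-SVP//B3LYP-D3(BJ)/def2-SVP raises the barrier, counted from the minimum at the reactant end of the path, by 1.6 kcal/mol, both in electronic energy in the gas phase. Set against B3LYP-D3(BJ)/def2-SVP, M06-2X/def2-TZVP//B3LYP-D3(BJ)/def2-SVP raises the barrier, counted from the minimum at the reactant end of the path, by 4.2 kcal/mol, both in electronic energy in the gas phase. Set against B3LYP-D3(BJ)/def2-SVP, ωB97M-V/def2-TZVP//B3LYP-D3(BJ)/def2-SVP moves the barrier, counted from the minimum at the reactant end of the path, by 0.8 kcal/mol, which counts as about the same, both in electronic energy in the gas phase.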